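On seeing `C[CH:9]1[NH:2][CH:6](C)[CH:3](N)[CH:5]1C` drawn next to its two fragments, the forecaster thought of a cycloaddition run backwards. The drawn structures say this much on their own: the starting material is a saturated five-membered ring holding N2, with methyl groups on C6, C9 and C5 and an amino group on C3. Two ring bonds go. C3-C6 breaks and C9-C5 breaks. What is left is `C/[CH:9]=[NH+:2]/[CH-:6]C`, which keeps C6, N2 and C9 in one chain with C9-N2 raised to a double bond, a formal minus on C6 and a formal plus on N2, and `C/[CH:5]=[CH:3]\N`, in which C3-C5 rises to a double bond.

The forecaster reasoned that the forward union of these fragments should release a good deal of energy over a small barrier of its own. It reasoned that the ring opening would therefore have to pay back that energy plus the forward barrier. From this uphill course the forecaster concluded that the transition state should be late, with a geometry near the separated fragments. On the two bond lengths, the forecaster argued that the amino group on C3 should make C5 the nucleophilic end of the alkene, and that C9 should be the electrophilic end of the other fragment, though this second premise is probably mistaken, since C9 and C6 carry the same groups and are alike by resonance. It thought that C9-C5 would then be the bond made first in the forward sense, so that C3-C6 should be the more stretched of the two in the ring opening. Both bonds were expected to stand beyond ordinary single-bond length without being completely parted.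

Now to the optimised structures. In the ring the starting geometry has C3-C6 at 1.56 Å at the reactant end of the path and C9-C5 at 1.56 Å. The reacting atoms form a ring of five atoms at the saddle point, which carries a single imaginary frequency of 384i cm-1. There the optimised structure has C3-C6 at 2.55 Å at the transition state. For this bond, the forecast of 2.40 Å for C3-C6 is 0.15 Å shorter than the calculated value and counts as a hit. Its partner across the ring comes out as C9-C5 at 2.31 Å. The forecast of 2.20 Å for C9-C5 is 0.11 Å shorter than the calculated value and counts as a hit.

The next question is how much bonding remains at these distances. A note on terms: bond orders are Wiberg bond orders in the IAO basis and charges are IAO charges, at B3LYP-D3(BJ)/def2-SVP. The computed values are C3-C6 with a bond order of 0.26 at the transition state and C9-C5 with a bond order of 0.31. The bond between the two alkene carbons appears as C3-C5 with a bond order of 1.51. As a measure of progress, on average the two breaking bonds stand at 71% of their change in bond order. On where the saddle point lies along the path, the blind forecast that the transition state would be late holds: this is a late transition state.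

What remains is the cost. As a convention, what follows is electronic energy at ωB97M-V/def2-TZVP on geometries from B3LYP-D3(BJ)/def2-SVP in the gas phase wherever nothing else is named, with each barrier counted from the minimum at the reactant end of the path. Between ring and fragments the calculation finds a 63.3 kcal/mol reaction energy in electronic energy between the minima at the two ends of the path at ωB97M-V/def2-TZVP//B3LYP-D3(BJ)/def2-SVP in the gas phase. The climb to the saddle point comes out as a 73.2 kcal/mol barrier in electronic energy above the minimum at the reactant end of the path at ωB97M-V/def2-TZVP//B3LYP-D3(BJ)/def2-SVP in the gas phase. Against that figure, the blind forecast of 58.0 kcal/mol for the barrier in electronic energy above the minimum at the reactant end of the path at ωB97M-V/def2-TZVP//B3LYP-D3(BJ)/def2-SVP in the gas phase lies 15.2 kcal/mol under the calculated value.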